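`C(C)(Nc1n(CC)c(c2sc[c:4]([CH:3]3[CH2:9][CH2:7][N:6]([c:1]4[cH:5]cccn4)[CH2:2][CH2:8]3)c2n1)=O)C`

The part that moves is the saturated ring C8-C2-N6-C7-C9-C3, which sits in this molecule: `C(C)(Nc1n(CC)c(c2sc[c:4]([CH:3]3[CH2:9][CH2:7][N:6]([c:1]4[cH:5]cccn4)[CH2:2][CH2:8]3)c2n1)=O)C`. Behind both energies and geometries stands a neural network potential named OrbMol v2. In this ring, N6 carries a pyridine through C1, a carbon that lies beside the pyridine nitrogen and beside C5. Opposite N6, C3 carries a fused bicycle through C4, a thiophene carbon. The thiophene shares an edge with a pyrimidinone, which bears an ethyl group on a ring nitrogen, an isopropylamino group on the neighbouring carbon, and a carbonyl group. The ring atoms with substituents are therefore C3 and N6, while C8, C2, C7 and C9 are methylene groups carrying only hydrogens. What happens here is a piperidine ring passing out of its chair. The drawing leaves several matters open. How does C4 stand on C3 at the start? What form does the ring reach at the end of the step? Does N6 stay pointed or open out as the ring folds? How does the pyridine lie against N6 at the top of the path? What does the step cost in energy?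

These matters can now be taken in turn. C4 on C3 is equatorial in the starting chair. The ring starts as a chair and ends as a boat-like form. The geometry at N6 is read from its bonds to C2, C7 and C1. In the chair the sum of the three bond angles at N6 is about 350°, at the transition state 359°, in the boat-like form about 360°. At the saddle point the tilt about N6-C1, counted from flat, comes to about 0°. The fold of the whole ring can be read as well. The total pucker of the ring reads 0.53 Å in the transition structure, against 0.57 Å in the chair and 0.70 Å in the boat-like form. The potential imitates ωB97M-V in def2-TZVPD. The energies along this path come last. Gas-phase electronic energy is meant, measured from the starting form. The forward step carries a barrier of 8.5 kcal/mol. The path began from one initial conformer. The second minimum sits 4.0 kcal/mol above the first. From the boat-like form, the ring faces a barrier of 4.5 kcal/mol for the way back. The step stops short of the inverted chair, which was not calculated.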